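Read the groups on the reacting atoms straight off `NO[C:3](N)=[O:2].C[CH:9](C)C>>C[C:9](C)(C)[C:3](N)(ON)[OH:2]`. The carbonyl carbon C3 carries an amino group and an oxygen that itself bears an amino group, and its double bond runs to O2. The partner is isobutane, whose central carbon C9 carries three methyl groups and the hydrogen H9. The steps of one class all share one pattern of changing bonds between the same elements; in this step a carbon-carbon bond forms, a hydrogen-oxygen bond forms, a carbon-hydrogen bond breaks and a carbon-oxygen double bond becomes a single bond; the members are steps that start from two molecules, taken from a public data set and computed anew. The class takes in which changing bonds share an atom and leaves out all else in a structure; in size the members go up to 10 non-hydrogen atoms. C3 and C9 are the two carbons that become joined, one a carbonyl carbon, the other a tertiary carbon with a hydrogen on it. C9-H9 breaks, and H9 ends up on O2, where H9-O2 forms. C9-C3 forms, and C3-O2 drops to a single bond. No charge is drawn on any atom of either molecule, and nothing splits off: the two molecules give one product. At the saddle point the reacting atoms C9, C3, O2 and H9 form a ring of four atoms. What is new in the product is the bond from C3 to the tert-butyl group, whose central carbon is C9, and the hydroxyl group at O2; C3 now bears that tert-butyl group, the amino group, the oxygen with its amino group, and the hydroxyl oxygen, all by single bonds. Both barriers count from the separated molecules, at B3LYP-D3(BJ)/def2-SVP in the gas phase, with geometries and harmonic frequencies of that level; in this class two molecules meet at the saddle point. The energy that vibrations keep at absolute zero, the zero-point energy, differs between starting point and saddle point: that difference is added to the electronic barrier. With zero-point energy the barrier of this step reads 76.8 kcal/mol, in electronic energy 79.3 kcal/mol: they differ by the correction, -2.5 kcal/mol. 86 of this class's steps give a median correction of -2.0 kcal/mol; their middle four fifths span -2.9 kcal/mol to -1.0 kcal/mol; the step told here lies inside that range. On a further step of the class take 2.0 kcal/mol off the electronic barrier and keep a margin of 1.0 kcal/mol: that held in at least four of five counted steps. Here: 79.3 kcal/mol less 2.0 kcal/mol leaves 77.3 kcal/mol, against 76.8 kcal/mol computed: 0.5 kcal/mol apart, inside the margin.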